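Let us put up the drawing and name the bonds that have to be made and broken: `C1(NC(=O)c2c3csc(N[C:4]([O:8][C:5](C)([CH3:9])C)=[O:6])c3c(n(n2)-c2c(Cl)cccc2)=O)CC1>>[CH2:9]=[C:5](C)C.[C:4](Nc1c2c(n(nc(c2cs1)C(NC1CC1)=O)-c1ccccc1Cl)=O)([OH:6])=[O:8]`. O6-H9 has to form, and C5-O8 and C9-H9 have to break. That is one bond made and two broken, and we have three more bonds to keep an eye on. As drawn, C4-O6 becomes a single bond, O8-C4 becomes double, and C5-C9 becomes a double bond.

In kind, the step is a loss of isobutene from a tert-butyl carbamate.

Now let us look at what sits around the reacting atoms. C5 carries two methyl groups, plus C9 and O8. C9 is the third methyl carbon of that group, and H9 is one of its hydrogens. O8 bridges C5 and C4. C4 bears O6 and a nitrogen, and that nitrogen joins the carbamate to the fused ring system, which carries the cyclopropyl amide and the chlorophenyl group. On the right of the board, C4 keeps O8 and O6, and the former H9 now sits on O6.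

That leaves us with some open questions. At the transition state, where does H9 stand between C9 and O6? How much of C5-O8 remains there? What has become of the two carbon-oxygen bonds at C4, and of C5-C9? And what does all of this cost?

The bond orders are of Wiberg's kind, from GFN2-xTB.

We write up our reference values, C5-O8 measuring 1.47 Å in the path's first minimum and C9-H9 measuring 1.09 Å at the reactant end of the path. For the new bond on the right we note O6-H9 of length 0.98 Å in the path's last minimum.

The saddle point shows lengths of 1.42 Å for O6-H9 and 2.26 Å for C5-O8 and 1.25 Å for C9-H9 in the transition state.

For the two bonds at H9, the calculation shows C9-H9 with a bond order of 0.54 and O6-H9 with a bond order of 0.27. The bond between the tert-butyl group and the carbamate appears as C5-O8 with a bond order of 0.16. At C4 we find C4-O6 with a bond order of 1.35 and O8-C4 with a bond order of 1.47, and on the isobutene side we have C5-C9 with a bond order of 1.37.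

So what is the barrier, and where does the step finish? For the energies, the measure is gas-phase electronic energy, from the path's first minimum.

The origin of both geometries and energies is the neural network potential OrbMol v2. The potential was fitted to ωB97M-V with def2-TZVPD. The electronic energies were corrected by a small network taught on like steps at the potential's target DFT level.

In the calculation this step carries a 42.6 kcal/mol barrier. The barrier belongs to a single initial conformer.

The same calculation assigns it an energy of reaction of 14.2 kcal/mol between the minima at either end, where the products remain together as one complex. Zero-point energy is missing from the electronic energies, and a hydrogen moves in this step.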